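What a forecaster had in hand for this step was the structures, the bonds that change, the level, the medium and the questions to answer; no number of the calculation was in view. The reaction as drawn is `O=[C:4]1[CH:3]=[C:1](Cl)[C@H:2]1c1cccnc1>>O=[C:4]=[CH:3]/[C:1](Cl)=[CH:2]/c1cccnc1`. The step drawn here, read from left to right, is an electrocyclic ring opening of a cyclobutenone to a vinylketene.

The drawn reactant holds a four-membered ring of C1, C2, C3 and C4. C4 carries the carbonyl oxygen, C1 carries the chlorine, and C2 carries a hydrogen and the pyridine ring. C4-C2 breaks. C4-C3 rises to a double bond, which completes the ketene unit. C1-C2 rises to a double bond, and C3-C1 drops to a single bond. The chlorine stays on C1 in the drawn product, and the pyridine ring stays on C2.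

The forecaster began from the barrier that a ring of this type should have. The pyridine ring on C2 was thought to matter most. The forecaster reasoned that C2 would take on partial radical or carbanion-like character as C4-C2 stretches, and that this character could spread into the pyridine ring. Outward rotation should let that conjugation build up at the transition state. An electron-poor ring of this kind should be comfortable sharing density from a breaking bond, so the barrier should fall below that of the parent lacking the aryl group. The forecaster inferred one figure for the barrier from these two thoughts. For C4-C2, it reasoned that the bond would be stretched past its equilibrium length at the transition state, and that it would still be some way from broken. The forecaster pictured a ring partly flattened at that point. The forecaster judged that the geometry would lie between the closed ring and the open ketene, with the reorganization of the bonds only partly complete. It concluded that the transition state would be central.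

The calculation comes next, geometry ahead of energy. The path has a single stage. The breaking bond is the place to begin. The optimised structures have C4-C2 measuring 1.59 Å at the reactant end of the path and C4-C2 measuring 2.13 Å at the transition state. The forecast of 2.10 Å for C4-C2 was 0.03 Å too short, which counts as a hit.

The charges are IAO charges and the bond orders are of Wiberg's kind, in the IAO basis, at B3LYP-D3(BJ)/def2-SVP. How far has each changing bond come at the saddle point? The breaking bond keeps a C4-C2 bond order of 0.39 at the transition state, and C4-C2 has covered 58% of the way to its product bond order. The other three changing bonds show a C4-C3 bond order of 1.30, a C1-C2 bond order of 1.24 and a C3-C1 bond order of 1.44. On the look of the saddle point as a whole, the blind forecast that the transition state would be central holds: this is a central transition state. The carbonyl carbon carries a charge of 0.38 e on C4 at the reactant end of the path and a charge of 0.40 e on C4 at the transition state.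

The energy of the step remains. Energies are given in free energy (harmonic, 1 M) at ωB97M-V/def2-TZVP//B3LYP-D3(BJ)/def2-SVP in the gas phase, unless something else is named, and a barrier is counted from the minimum at the reactant end of the path. The two ends of the path are separated by a -2.0 kcal/mol reaction energy in free energy (harmonic, 1 M) between the minima at the two ends of the path at ωB97M-V/def2-TZVP//B3LYP-D3(BJ)/def2-SVP in the gas phase. How far does the surrounding medium move the barrier? Going from the gas phase to a conductor-like polarizable continuum model of toluene at B3LYP-D3(BJ)/def2-SVP, in electronic energy, moves the barrier, counted from the reactant at its lowest located minimum, by 0.8 kcal/mol, which counts as about the same, and going from the gas phase to the SMD (solvation model based on density) continuum model of toluene at B3LYP-D3(BJ)/def2-SVP, in electronic energy, raises the barrier, counted from the reactant at its lowest located minimum, by 1.3 kcal/mol. Going from the gas phase to a conductor-like polarizable continuum model of acetonitrile at B3LYP-D3(BJ)/def2-SVP, in electronic energy, raises the barrier, counted from the reactant at its lowest located minimum, by 1.5 kcal/mol, and going from the gas phase to the SMD (solvation model based on density) continuum model of acetonitrile at B3LYP-D3(BJ)/def2-SVP, in electronic energy, raises the barrier, counted from the reactant at its lowest located minimum, by 1.9 kcal/mol. How high does the barrier itself stand from one level to the next? Keeping the structures of the saddle point and of the minima on both sides as B3LYP-D3(BJ)/def2-SVP gave them, the barrier in free energy (harmonic, 1 M) above the minimum at the reactant end of the path in the gas phase is 17.0 kcal/mol at B3LYP-D3(BJ)/def2-SVP, 17.6 kcal/mol at B3LYP/6-31G(d), 21.9 kcal/mol at M06-2X/6-31G(d), 23.4 kcal/mol at ωB97X-D/def2-SVP and 22.2 kcal/mol at ωB97M-V/def2-TZVP. The blind forecast of 27.0 kcal/mol for the barrier in free energy (harmonic, 1 M) above the minimum at the reactant end of the path at ωB97M-V/def2-TZVP//B3LYP-D3(BJ)/def2-SVP in the gas phase was 4.8 kcal/mol too high.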